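`CC(=O)O[CH2:8][CH2:2][O:1][C:4](C(F)(F)F)=[O:3]`

Let me begin with what is drawn. C8 carries the acetate oxygen and the hydrogen H8. Next to it, C2 carries O1 of a trifluoroacetate group. O1 is bonded to C4. C4 also holds the carbonyl oxygen O3 and the trifluoromethyl group. I write the step down: `CC(=O)O[CH2:8][CH2:2][O:1][C:4](C(F)(F)F)=[O:3]>>CC(=O)O[CH:8]=[CH2:2].FC(F)(F)[C:4](=[O:1])[OH:3]`. The step drawn here, read from left to right, is an ester pyrolysis (syn elimination of an acid from a carboxylic or carbonic ester).

I read the changes off the drawing. H8-O3 forms. H8-C8 breaks. C2-O1 breaks. C8-C2 rises to a double bond. O1-C4 rises to a double bond, and C4-O3 drops to a single bond. Two molecules come out: an acetate with C8 and C2 doubly bonded, and trifluoroacetic acid carrying the former H8 on O3. At the transition state the reacting atoms form a ring of six atoms: H8, O3, C4, O1, C2 and C8.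

Now the expectations from the structures alone. The forecaster reasoned that the trifluoromethyl group would make the carboxylate an excellent leaving group. It expected C2-O1 to loosen readily and to run ahead of the hydrogen transfer. The forecaster argued that such a willing departure should bring the barrier down. It expected a roughly central transition state, with C2-O1 stretched and H8 between C8 and O3. The forecaster pictured a single motion through one transition state with no intermediate.

I commit to walking the path. Unless something else is named, an energy here is an electronic energy at B3LYP-D3(BJ)/def2-SVP in the gas phase, and a barrier is counted from the minimum at the reactant end of the path. Charges are IAO charges and bond orders are Wiberg bond orders in the IAO basis.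

Now I watch H8 and O1. At 49% of the stretch of the path in which the bonds change the electronic energy at B3LYP-D3(BJ)/def2-SVP in the gas phase is 48.1 kcal/mol above the minimum at the reactant end of the path, with H8-O3 at 1.47 Å (bond order 0.19), H8-C8 at 1.16 Å (0.67), C2-O1 at 1.96 Å (0.54).

Where does the transition state lie? The transition state lies at 58% of the stretch of the path in which the bonds change. Then its position by bond order: the blind forecast that the transition state would be central holds: the three forming and breaking bonds have made 54% of their change in bond order at the transition state, on average: by that measure (under 40% early, over 60% late) it is central; where it lies on the way, in per cent of the stretch, is another measure.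

How high is the top? The calculation gives a barrier of 55.2 kcal/mol in electronic energy above the minimum at the reactant end of the path at ωB97M-V/def2-TZVP//B3LYP-D3(BJ)/def2-SVP in the gas phase. The path itself has a barrier of 51.5 kcal/mol in electronic energy above the minimum at the reactant end of the path at B3LYP-D3(BJ)/def2-SVP in the gas phase. The blind forecast of 44.0 kcal/mol for the barrier in electronic energy above the minimum at the reactant end of the path at B3LYP-D3(BJ)/def2-SVP in the gas phase lies 7.5 kcal/mol under the calculated value.

Past the top I look at H8 and O1 again. At 75% of the stretch of the path in which the bonds change the electronic energy at B3LYP-D3(BJ)/def2-SVP in the gas phase is 42.5 kcal/mol above the minimum at the reactant end of the path, with H8-O3 at 1.01 Å (bond order 0.69), H8-C8 at 1.67 Å (0.14), C2-O1 at 2.07 Å (0.15). At 75% of that stretch the path is not yet at its end: the energy there lies 28.2 kcal/mol above the minimum at the product end of the path. The step carries a reaction energy of 14.3 kcal/mol in electronic energy between the minima at the two ends of the path at B3LYP-D3(BJ)/def2-SVP in the gas phase.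

How many stages does the path have? The blind forecast that the path would run in one stage holds: the path runs in one stage.

And do C2-O1 and H8-C8 change one after the other? The forecast that C2-O1 would change before H8-C8 along the path has the numbers leaning for it: they put C2-O1 ahead on the way to the top, though not by enough on every measure for a firm call.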